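The cyclopropyl member: `FC(F)(F)[C:8]1=[CH:3][C@@H:7](C2CC2)[O:9]1>>FC(F)(F)[C:8](/[CH:3]=[CH:7]/C1CC1)=[O:9]`. The 4-nitrophenyl member: `O=[N+]([O-])c1ccc([C@H:7]2[CH:3]=[C:8](C(F)(F)F)[O:9]2)cc1>>O=[N+]([O-])c1ccc(/[CH:7]=[CH:3]/[C:8](C(F)(F)F)=[O:9])cc1`. As drawn, from left to right, either reaction is a four-electron ring opening of a 2H-oxete.

Both reactions start from the same core and break the same bond. Each starting material is built on a four-membered ring of one oxygen and three carbons. Around that ring, O9 is bonded to C8 and C7, and C3 sits between C8 and C7. C8 and C3 share the ring double bond. C8 carries a trifluoromethyl group, C3 carries one hydrogen, and C7 carries one hydrogen and the group that differs.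

In both members O9-C7 breaks and the ring opens. No new pair of atoms becomes bonded. O9-C8 rises to a double bond, C3-C7 rises to a double bond, and C8-C3 drops to a single bond.

The one change from member to member is the group on C7, an atom of the bond that breaks. The cyclopropyl member has a three-membered carbon ring there, attached through one ring carbon. The 4-nitrophenyl member has a benzene ring there, attached through one ring carbon, with a nitro group on the para carbon of that ring. The nitro group is bonded to none of the reacting atoms or their direct neighbours.

Each product is an open-chain trifluoromethyl ketone. C8 is the carbonyl carbon, double-bonded to O9, and the C3-C7 double bond is drawn E, with the cyclopropyl or 4-nitrophenyl group on C7.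

Two barriers that lie 1.0 kcal/mol or less apart count as too close to call; the zero of both barriers is the reactant at its lowest located minimum; the numbers compared are electronic energies at B3LYP-D3(BJ)/def2-SVP; the geometries come from the gas phase for both media. The cyclopropyl member comes to a barrier of 17.5 kcal/mol in the gas phase, the 4-nitrophenyl member to one of 17.5 kcal/mol, alike to the tenth and so too close to call. In a conductor-like polarizable continuum model of acetonitrile the calculation gives 14.7 kcal/mol for the cyclopropyl member and 15.8 kcal/mol for the 4-nitrophenyl member, a gap of 1.1 kcal/mol with the cyclopropyl member as the lower. The cyclopropyl member's barrier moves by -2.8 kcal/mol from the gas phase to the conductor-like model of acetonitrile, the 4-nitrophenyl member's by -1.7 kcal/mol; with its sign, as the 4-nitrophenyl member's barrier less the cyclopropyl member's, the gap reads 0.0 kcal/mol and then +1.1 kcal/mol: a move of 1.1 kcal/mol. Taking the counted pairs of the class together, 368 pairs of 264 reactions, a single barrier moves by a median of 1.8 kcal/mol, the gap of a pair by a median of 0.4 kcal/mol, signs left aside; eight of ten gaps stay within 0.9 kcal/mol; of the 296 pairs whose gap is called in the gas phase, the order in the conductor-like model of acetonitrile is the same in 287, the reverse in none and too close to call in 9; the count takes in this pair too. Where a further pair of the class comes in, the estimate of the gap in the conductor-like model of acetonitrile is the gap in the gas phase, to within 0.9 kcal/mol in eight cases of ten; against a gap's 0.4 kcal/mol, a barrier's own median move is 1.8 kcal/mol: twice as much or more; none of these numbers says how accurate the continuum model is. This pair's own move of the gap, 1.1 kcal/mol, lies beyond the 0.9 kcal/mol that covers eight cases of ten; and an order that cannot be called in the gas phase is called in the conductor-like model of acetonitrile: the lower barrier is the cyclopropyl member's.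

How often such an estimate holds was counted on some computed cases of the class; for further cases it may hold less often.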